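How far along its path does the saddle point of this step lie, and where does that stand among steps of its kind: `CC(C)/[CH:2]=[S+:3]/[O-:5].C[C:9]#[C:6]c1cccnc1>>CC(C)[C@H:2]1[S:3][O:5][C:9](C)=[C:6]1c1cccnc1`?

Start with the bonds that have to be made: C2-C6 and O5-C9 are both new, and neither exists on the left of the arrow. No bond breaks outright; the other changes are changes of bond order. C2-S3 drops to a single bond: it is a carbon-sulfur double bond on the left and a single bond in the ring on the right. C6-C9 is a triple bond on the left and a double bond on the right. S3-O5 is drawn single on both sides of the arrow. On the left S3 carries a formal positive charge and O5 a formal negative charge; on the right both atoms are neutral.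

As drawn, from left to right, this step is a 1,3-dipolar cycloaddition of a sulfine (a thiocarbonyl oxide) to an alkyne.

Now take the partners atom by atom. In the sulfine, C2, S3 and O5 make a chain of three atoms, with carbon at one end and oxygen at the other. C2 carries one hydrogen and an isopropyl group, S3 carries nothing beyond C2 and O5, and O5 is the terminal atom. In the alkyne, neither carbon of the triple bond has a hydrogen. C9 bears a methyl group and C6 bears a pyridine ring. That ring is joined through a carbon with one ring carbon between it and the ring nitrogen, and the ring nitrogen is in none of the bonds that change.

The pairing can be read from the labels: the carbon end of the chain, C2, meets C6, the alkyne carbon with the pyridine ring, and the oxygen end, O5, meets C9, the alkyne carbon with the methyl group. The product is a five-membered ring that runs C2, S3, O5, C9, C6 and back to C2. C2 keeps its hydrogen and its isopropyl group and is now a stereocentre, drawn as one configuration. The isopropyl group and the pyridine ring stand on neighbouring ring atoms, C2 and C6, and the methyl group stands on C9, next to O5.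

At the saddle point the reacting atoms C2, S3, O5, C9 and C6 form a ring of five atoms. What remains is the position of that point on the path joining the two ends.

A bond's progress is the share made of its change in Wiberg bond order from end to end of the path; the energies, electronic, in the gas phase, at B3LYP-D3(BJ)/def2-SVP, count from the complex of the two partners. 19.8 kcal/mol is the barrier, -54.3 kcal/mol the reaction energy. At the saddle point C2-C6 measures 2.31 Å (bond order 0.30) and O5-C9 measures 2.04 Å (bond order 0.34). There the two forming bonds have come 31% of their way on the mean; in its class, 405 steps computed alike, the median is 30% and eight of ten lie between 28% and 31%: this step lies at the upper edge of that span. Up to a reaction energy of -57.5 kcal/mol, their median, these steps make up the more downhill half, with saddle points at a median of 29%; the other half at 30%: in this class the two halves do not part clearly; this step is of the less downhill half. Taken class by class, 87 classes computed alike: the classes' saddle points lie at a median of 27% in the third with the most downhill median reaction energies (-107.9 kcal/mol to -31.5 kcal/mol), 39% in the middle third, 51% in the third at the uphill end (-9.5 kcal/mol to +39.7 kcal/mol); this step's class, at -57.5 kcal/mol, belongs to the first third; for related steps textbooks know this direction, the more downhill the earlier the saddle point, as the Hammond postulate. A basis as small as def2-SVP describes oxidised sulfur poorly. On the same geometries the more reliable ωB97M-V/def2-TZVP gives this step a barrier of 27.6 kcal/mol and a reaction energy of -45.6 kcal/mol. At ωB97M-V/def2-TZVP the median reaction energy for this step's class would be about -50 kcal/mol in place of -57.5 kcal/mol.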